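The step to read is `C=[C:9]1[C-:2](O)[C@@H:8](C)[N@@H+:3]1N>>C=[C:9](/[C:2](O)=[CH:8]\C)[NH:3]N`. This step is classed by the bonds that change in it: a carbon-nitrogen bond breaks and a carbon-carbon single bond becomes a double bond; the other members are steps that start from one molecule, taken from a public data set and computed anew, that share this pattern. For the class it counts which bonds change and which of them share an atom, nothing else in the molecule; no member has more than 10 non-hydrogen atoms.

N3-C8 is the bond that has to be broken, and C2-C8 rises to a double bond. The reactant is a four-membered ring of N3, C8, C2 and C9, and it carries two formal charges: plus on N3, minus on C2. These two atoms share no bond; C8 and C9 link them on either side. Outside the ring, N3 bears a hydrogen and an amino group, and C2 bears a hydroxyl group. C8 bears a hydrogen and a methyl group and is a stereocentre, as is N3. C9 has no hydrogen of its own and carries an exocyclic methylene through a carbon-carbon double bond. Breaking N3-C8 opens the ring, and the product is an open chain with neither formal charge. C2 now stands as an enol carbon, holding its hydroxyl group on the double bond to C8, and C8 bears the methyl group and one hydrogen. N3 is a neutral nitrogen bearing one hydrogen and the amino group, with C9 as its one carbon neighbour.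

In this class one molecule passes through the saddle point; level, geometries and harmonic frequencies: B3LYP-D3(BJ)/def2-SVP, gas phase; both barriers count from the minimum at the reactant end of the path. No vibration is ever at rest; what all of them keep at absolute zero is the zero-point energy, and its change enters the barrier. In electronic energy the barrier is 11.6 kcal/mol, with zero-point energy 10.5 kcal/mol: this step's correction comes to -1.1 kcal/mol. 74 steps counted for the class: a median correction of -1.1 kcal/mol, four in five between -1.4 kcal/mol and -0.7 kcal/mol; this step's correction lies inside that range. On a further step of the class take 1.1 kcal/mol off the electronic barrier and keep a margin of 0.4 kcal/mol: that held in at least four of five counted steps. Applied here the rule yields 10.5 kcal/mol, the calculation 10.5 kcal/mol; that leaves 0.0 kcal/mol, which is inside the margin.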